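The bonds that have to be made and broken can be read off the step as drawn, `C[C@H:1]1[O:8][C:6](=O)[CH2:4][CH:2]=[C:9]1C1CC1>>C/[CH:1]=[C:9](\C1CC1)[CH:2]=[CH2:4].O=[C:6]=[O:8]`. Two bonds break, C4-C6 and C1-O8, and no new connection between atoms forms. What is made are double bonds: C4-C2 rises to a double bond, C9-C1 rises to a double bond, and O8-C6 rises to a double bond, while C2-C9 drops to a single bond. In the reactant, C1, O8, C6, C4, C2 and C9 make up a six-membered ring. C1 carries a methyl group, C9 carries a cyclopropyl group, and C6 carries the carbonyl oxygen. With the two breaking bonds gone, the ring is open and two molecules stand apart: the carbon chain C1, C9, C2, C4 with its substituents as `C=C/C(=C/C)C1CC1`, and the unit of C6 with its two oxygens as `O=[C:6]=[O:8]`. C6 ends with two double-bonded oxygens, the carbonyl oxygen that it has from the start and O8.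

As drawn, from left to right, this step is a retro-hetero-Diels-Alder loss of carbon dioxide from a 3,6-dihydro-2-pyranone to a diene.

The saddle point of this step and the minima on both sides were optimised at B3LYP-D3(BJ)/def2-SVP in the gas phase. Every other level named below is a single point on those geometries. How high does the barrier stand at each level, and how far apart do the levels put it? What reaction energy goes with each of them? Unless something else is named, an energy here is an electronic energy at B3LYP-D3(BJ)/def2-SVP in the gas phase, and a barrier is counted from the reactant at its lowest located minimum.

Four other levels are taken in turn. The shifts come first, each taken from the geometry's own level. For the first of the four, going from B3LYP-D3(BJ)/def2-SVP to B3LYP/def2-SVP//B3LYP-D3(BJ)/def2-SVP, in electronic energy in the gas phase, moves the barrier, counted from the reactant at its lowest located minimum, by 0.2 kcal/mol, which counts as about the same. For the second, going from B3LYP-D3(BJ)/def2-SVP to B3LYP-D3(BJ)/6-31G(d)//B3LYP-D3(BJ)/def2-SVP, in electronic energy in the gas phase, moves the barrier, counted from the reactant at its lowest located minimum, by 0.8 kcal/mol, which counts as about the same. Turning to the third, going from B3LYP-D3(BJ)/def2-SVP to ωB97X-D/6-311+G(d,p)//B3LYP-D3(BJ)/def2-SVP, in electronic energy in the gas phase, raises the barrier, counted from the reactant at its lowest located minimum, by 3.1 kcal/mol. For the fourth, going from B3LYP-D3(BJ)/def2-SVP to ωB97X-D/def2-TZVP//B3LYP-D3(BJ)/def2-SVP, in electronic energy in the gas phase, raises the barrier, counted from the reactant at its lowest located minimum, by 4.3 kcal/mol.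

Now the barriers themselves, in the same order, beginning from the level of the geometry. The calculation opens the series with a 37.5 kcal/mol barrier in electronic energy above the reactant at its lowest located minimum at B3LYP-D3(BJ)/def2-SVP in the gas phase. Next stands a 37.7 kcal/mol barrier in electronic energy above the reactant at its lowest located minimum at B3LYP/def2-SVP//B3LYP-D3(BJ)/def2-SVP in the gas phase. Then comes a 36.7 kcal/mol barrier in electronic energy above the reactant at its lowest located minimum at B3LYP-D3(BJ)/6-31G(d)//B3LYP-D3(BJ)/def2-SVP in the gas phase. After it comes a 40.6 kcal/mol barrier in electronic energy above the reactant at its lowest located minimum at ωB97X-D/6-311+G(d,p)//B3LYP-D3(BJ)/def2-SVP in the gas phase. The series closes with a 41.8 kcal/mol barrier in electronic energy above the reactant at its lowest located minimum at ωB97X-D/def2-TZVP//B3LYP-D3(BJ)/def2-SVP in the gas phase.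

The two sides of the drawn step remain, the ring on one side and the two molecules on the other. The computed series here opens with a reaction energy in electronic energy between the separate, relaxed molecules of the two sides at B3LYP-D3(BJ)/def2-SVP in the gas phase that comes to 5.5 kcal/mol. Next stands a reaction energy in electronic energy between the separate, relaxed molecules of the two sides at B3LYP/def2-SVP//B3LYP-D3(BJ)/def2-SVP in the gas phase that comes to 1.1 kcal/mol. Then comes a reaction energy in electronic energy between the separate, relaxed molecules of the two sides at B3LYP-D3(BJ)/6-31G(d)//B3LYP-D3(BJ)/def2-SVP in the gas phase that comes to 6.5 kcal/mol. After it comes a reaction energy in electronic energy between the separate, relaxed molecules of the two sides at ωB97X-D/6-311+G(d,p)//B3LYP-D3(BJ)/def2-SVP in the gas phase that comes to 3.9 kcal/mol. The series closes with a reaction energy in electronic energy between the separate, relaxed molecules of the two sides at ωB97X-D/def2-TZVP//B3LYP-D3(BJ)/def2-SVP in the gas phase that comes to 3.2 kcal/mol.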